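`COC[C@@]1(C)C[C@@H:3]2[C:8](=O)[O:4][C@H:9]1[CH:1]=[CH:6]2`

Two bonds have to break, C3-C8 and C9-O4, and no new link joins atoms that start apart in this reaction: `COC[C@@]1(C)C[C@@H:3]2[C:8](=O)[O:4][C@H:9]1[CH:1]=[CH:6]2>>O=[C:8]=[O:4].COC[C@@]1(C)C[CH:3]=[CH:6][CH:1]=[CH:9]1`. The step drawn here, read from left to right, is a retro-Diels-Alder loss of carbon dioxide from the bicyclic adduct of a 2-pyrone and an alkene. The reactant is a bicyclic lactone with C3 and C9 as its bridgeheads. Three bridges link them: C8 and O4 in the lactone, C1 and C6 in the alkene, and a methylene plus a carbon bearing a methyl and a methoxymethyl group. C3 carries one hydrogen, and its other neighbours are C8, C6 and that methylene. C9 also carries one hydrogen, and its other neighbours are O4, C1 and the substituted carbon. C8 carries the carbonyl oxygen. The departing unit is C8 with O4 and that carbonyl oxygen, and in this carbon dioxide O4-C8 rises to a double bond. In the ring left behind, C3-C6 rises to a double bond, C1-C9 rises to a double bond, and C6-C1 drops to a single bond. This other product is a cyclohexadiene whose two saturated ring positions are the methylene and the substituted carbon. A barrier is counted from the reactant at its lowest located minimum; one level serves throughout, B3LYP-D3(BJ)/def2-SVP, and the energies are electronic; no structure was relaxed in a solvent model: each such model acts on the gas-phase geometries as they are. This step has a barrier of 32.6 kcal/mol in the gas phase and one of 31.6 kcal/mol in a conductor-like polarizable continuum model of toluene; that makes a shift of -1.0 kcal/mol. Across the 400 steps counted in this class, the median of the shifts is -0.9 kcal/mol, and -1.2 kcal/mol to -0.3 kcal/mol is the span of eight in ten; this step belongs to those counted and lies within that span. For a further step that belongs to this class, take 0.9 kcal/mol off the value in the gas phase, and the result estimates that step's barrier in the conductor-like model of toluene; that estimate has a margin of 0.6 kcal/mol (so far does the span reach from its median); such a margin leaves the continuum model's own error aside; with 0.6 kcal/mol of margin on 0.9 kcal/mol, eight cases of ten share the sign of the shift, while its size runs from -1.2 kcal/mol to -0.3 kcal/mol. For the step at hand, 32.6 kcal/mol less 0.9 kcal/mol gives 31.7 kcal/mol, while the conductor-like model of toluene gives 31.6 kcal/mol, so that 0.1 kcal/mol lies between the two, inside the margin; had nothing been taken off, 1.0 kcal/mol would lie between the two.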